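`C=C[N:7]=[N+:5]=[N-:4].CCC(=O)[C:1](C)=[CH2:2]`

On the azide a vinyl group sits on N7, and N5 and the terminal N4 carry no substituent; on the alkene C1 carries a methyl group and the ketone carbonyl, while C2 is a methylene end: `C=C[N:7]=[N+:5]=[N-:4].CCC(=O)[C:1](C)=[CH2:2]>>C=C[N:7]1[N:5]=[N:4][C@@:1](C)(C(=O)CC)[CH2:2]1`. The step drawn here, read from left to right, is a 1,3-dipolar cycloaddition of an azide to an alkene. Two bonds must form, N7-C2 and N4-C1, and C2-C1 drops to a single bond, as does N7-N5. The product `C=C[N:7]1[CH2:2][C@:1](C)(C(=O)CC)[N:4]=[N:5]1` holds a five-membered ring of three nitrogen atoms and two carbon atoms, with the vinyl group on N7 and a quaternary centre at C1.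

The forecaster reasoned that the alkene would be only partly activated because the methyl group on C1 would twist the acyl group. The forecaster argued that the two substituents on C1 would make the alkene distort out of planarity. It thought that the vinyl group on N7 would have to twist somewhat out of its conjugation with the azide. The forecaster concluded that the barrier should stand above that of a simple azide and a simple alkene. The forecaster expected a clear release of energy because two sigma bonds would replace one pi bond and the weak azide cumulation. It mistakenly took the conjugation between the vinyl group and the nitrogen lone pair to be lost, though the product keeps it, and expected this supposed loss and the new quaternary centre to trim that release.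

Barriers are counted from the separated molecules; unless something else is named they are given in electronic energy, in the gas phase, at ωB97M-V/def2-TZVP//B3LYP-D3(BJ)/def2-SVP. For the saddle point of this step, the calculation gives a barrier in electronic energy above the separated molecules at ωB97M-V/def2-TZVP//B3LYP-D3(BJ)/def2-SVP in the gas phase that comes to 18.3 kcal/mol. On the height of the barrier, the blind forecast of 25.0 kcal/mol for the barrier in electronic energy above the separated molecules at ωB97M-V/def2-TZVP//B3LYP-D3(BJ)/def2-SVP in the gas phase lies 6.7 kcal/mol over the calculated value.

Zero-point energy is the vibrational energy that a molecule keeps even in its lowest vibrational level. With this term included, the step has a barrier in electronic energy with zero-point energy above the separated molecules at ωB97M-V/def2-TZVP//B3LYP-D3(BJ)/def2-SVP in the gas phase that comes to 19.2 kcal/mol. The next kind of energy is enthalpy, which brings a barrier in enthalpy above the separated molecules at ωB97M-V/def2-TZVP//B3LYP-D3(BJ)/def2-SVP in the gas phase that comes to 18.8 kcal/mol. The step then shows a barrier in free energy (harmonic, 1 atm) above the separated molecules at ωB97M-V/def2-TZVP//B3LYP-D3(BJ)/def2-SVP in the gas phase that comes to 31.7 kcal/mol. Treating the low modes gives a barrier in free energy (low modes after Grimme, 1 atm) above the separated molecules at ωB97M-V/def2-TZVP//B3LYP-D3(BJ)/def2-SVP in the gas phase that comes to 32.4 kcal/mol. A change of standard state brings a barrier in free energy (harmonic, 1 M) above the separated molecules at ωB97M-V/def2-TZVP//B3LYP-D3(BJ)/def2-SVP in the gas phase that comes to 29.8 kcal/mol. Applied to the treated low modes, the same change brings a barrier in free energy (low modes after Grimme, 1 M) above the separated molecules at ωB97M-V/def2-TZVP//B3LYP-D3(BJ)/def2-SVP in the gas phase that comes to 30.5 kcal/mol.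

The count can also begin at the minimum at the reactant end of the path, where the two partners form a complex. From that start the calculation finds a barrier in electronic energy above the complex of the two partners at ωB97M-V/def2-TZVP//B3LYP-D3(BJ)/def2-SVP in the gas phase that comes to 21.8 kcal/mol. The same saddle point also shows a barrier in free energy (harmonic, 1 atm) above the complex of the two partners at ωB97M-V/def2-TZVP//B3LYP-D3(BJ)/def2-SVP in the gas phase that comes to 24.3 kcal/mol. With the low modes treated, it shows a barrier in free energy (low modes after Grimme, 1 atm) above the complex of the two partners at ωB97M-V/def2-TZVP//B3LYP-D3(BJ)/def2-SVP in the gas phase that comes to 23.3 kcal/mol.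

The step leads to the ring. It has a reaction energy of -32.4 kcal/mol in electronic energy between the separate, relaxed molecules of the two sides at ωB97M-V/def2-TZVP//B3LYP-D3(BJ)/def2-SVP in the gas phase. The path has a reaction energy of -25.4 kcal/mol in electronic energy between the minima at the two ends of the path at ωB97M-V/def2-TZVP//B3LYP-D3(BJ)/def2-SVP in the gas phase. The same path also shows a reaction energy of -20.6 kcal/mol in electronic energy between the minima at the two ends of the path at B3LYP-D3(BJ)/def2-SVP in the gas phase. The blind forecast of -20.0 kcal/mol for the reaction energy in electronic energy between the separate, relaxed molecules of the two sides at ωB97M-V/def2-TZVP//B3LYP-D3(BJ)/def2-SVP in the gas phase lies 12.4 kcal/mol over the calculated value.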